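`C[C:7]#[CH:2].C1CCC([S:9][OH:8])C1>>C[C:7](=[CH2:2])[S@:9](C1CCCC1)=[O:8]`

`C[C:7]#[CH:2].Clc1ccccc1[S:9][OH:8]>>C[C:7](=[CH2:2])[S@:9](c1ccccc1Cl)=[O:8]`

The two reactions shown share their class: either one, taken from left to right as drawn, is a syn addition of a sulfenic acid to an alkyne over five centres, giving the vinyl sulfoxide.

Both reactions start from the same alkyne, `C[C:7]#[CH:2]`, whose triple bond joins C2 and C7, with H-free C7 bearing the methyl group. Its partner on the left-hand side is in each case a sulfenic acid, in which S9 is bonded to O8 and O8 carries H8. In the cyclopentyl member this partner is `[OH:8][S:9]C1CCCC1`, and the right-hand side is the single molecule `[CH2:2]=[C:7](C)[S@@:9](=[O:8])C1CCCC1`. In the 2-chlorophenyl member the partner is `[OH:8][S:9]c1ccccc1Cl`, and the right-hand side is the single molecule `[CH2:2]=[C:7](C)[S@@:9](=[O:8])c1ccccc1Cl`. The right-hand side of each reaction has two bonds that the left-hand side does not have: C2-H8 forms on the terminal carbon, and C7-S9 forms between the internal alkyne carbon and sulfur. O8-H8 breaks. C2-C7 is drawn as a triple bond on the left and as a double bond on the right, and O8-S9 as a single bond on the left and as a double bond on the right. The one group changed is the group on S9: cyclopentyl in one member, 2-chlorophenyl in the other. On both sides of each reaction it stands directly on S9, an atom whose bonds change. The chlorine stands further off, on the ring carbon next to the one bonded to S9.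

For both members the reaction energy is taken between the separate, relaxed molecules of the two sides, right-hand side less left-hand side; structures are not part of the comparison: reactants and products are those of B3LYP-D3(BJ)/def2-SVP, and so are the harmonic frequencies; neither the level nor the medium changes: each number is a reaction energy at B3LYP-D3(BJ)/def2-SVP in the gas phase; which member has the lower, that is the more negative, reaction energy is said only for differences above 1.0 kcal/mol; free energy is meant at 298.15 K, with each molecule as an ideal gas at 1 atm; where two molecules become one, the free motion of two is traded for vibration in one, and the entropy so lost puts the reaction energy in free energy above the electronic one.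

In electronic energy the reaction energy of the cyclopentyl member is -27.5 kcal/mol and that of the 2-chlorophenyl member -24.0 kcal/mol: the cyclopentyl member is lower in reaction energy by 3.5 kcal/mol.

The cyclopentyl member's reaction energy in free energy amounts to -13.9 kcal/mol, the 2-chlorophenyl member's to -9.7 kcal/mol; the two differ by 4.2 kcal/mol, with the cyclopentyl member the lower.

On paper, the 2-chlorophenyl member's reaction forwards and the cyclopentyl member's backwards add up to an exchange, whose energy is the 2-chlorophenyl member's reaction energy less the cyclopentyl member's.

The cyclopentyl member's reaction energy shifts by +13.6 kcal/mol between electronic energy and free energy; the 2-chlorophenyl member's shifts by +14.3 kcal/mol: the difference goes from +3.5 kcal/mol to +4.2 kcal/mol, a change of 0.7 kcal/mol.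

For this class the count runs over 279 pairs, which draw on 200 reactions: the median sizes are 14.5 kcal/mol for the shift of a reaction energy and 0.4 kcal/mol for the change of a difference; in eight pairs out of ten the change stays at 0.7 kcal/mol or less; 191 pairs can be ranked in electronic energy, and in free energy the ranking is unchanged in 178, reversed in none and lost, as too close, in 13; the pairs counted for the class include this pair.

For a pair of the class that was not counted, no correction is applied: the difference in electronic energy is taken over in free energy, and eight times out of ten that misses by 0.7 kcal/mol or less; the lower member stays the lower in 178 of 191 pairs that can be ranked; for a single reaction energy the median shift is 14.5 kcal/mol: at least twice a difference's 0.4 kcal/mol; the accuracy of the harmonic treatment is not what these counts test.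

Carried over unchanged, this pair's difference would be off by 0.7 kcal/mol, within the 0.7 kcal/mol allowed; the ranking is the same both times: the cyclopentyl member lies lower in electronic energy and in free energy.

How often such an estimate holds was counted on some computed cases of the class; for further cases it may hold less often.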